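Question: how does `C/C=C(O)/C=N\O` close to the four-membered ring of `CC1C(O)=CN1O`, where on the path does the transition state lie, and how high is the barrier?

Start from the structures as drawn. In the labelled reactant `C/[CH:2]=[C:8](O)/[CH:3]=[N:5]\O` the four reacting atoms form a chain: C2, C8, C3, N5. C2 carries a methyl group and one hydrogen. C8 carries a hydroxyl group. C3 carries one hydrogen. N5 carries a second hydroxyl group, which makes this end of the chain an oxime. In the labelled product `C[CH:2]1[N:5](O)[CH:3]=[C:8]1O` the same four atoms make up the ring, and every substituent stays on its atom.

The bond changes can be read from the two drawings. C2-N5 forms, and this is the only new bond. C8-C2 drops to a single bond. C8-C3 rises to a double bond. C3-N5 drops to a single bond. None of the drawn bonds is cut. At the transition state the reacting atoms form a ring of four atoms.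

What would one expect from the structures alone? The forecaster reasoned that the new bond and the shifts of the double bonds are a single motion, so that the path should show no intermediate plateau. The forecaster judged the open chain to be stabilised by conjugation with both hydroxyl groups, and it reasoned that the ring would give this up, which is partly mistaken: the hydroxyl group on C8 stays conjugated with a double bond in the ring. The forecaster concluded that the closure costs energy and that the saddle point should therefore lie close to the product. On the barrier, the forecaster argued that the chain ends must twist out of conjugation before any bonding is felt, and it expected the energy cost of the closure to add to that.

Now the calculation, followed from the reactant end. Two conventions come in here: bond orders are Wiberg bond orders in the IAO basis, and energies are given in electronic energy at B3LYP-D3(BJ)/def2-SVP in the gas phase, unless something else is named, and a barrier is counted from the minimum at the reactant end of the path.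

The thing to watch throughout is the distance between the chain ends C2 and N5. On the way up, at 24% of the stretch of the path in which the bonds change the electronic energy at B3LYP-D3(BJ)/def2-SVP in the gas phase is 52.7 kcal/mol above the minimum at the reactant end of the path, with C2-N5 at 2.39 Å (bond order 0.25).

Next look at the same contact in the middle of the stretch, where at 50% of that stretch the energy is 60.4 kcal/mol, with C2-N5 at 2.19 Å (bond order 0.54).

As to the place of the saddle point, the transition state comes at 49% of the stretch of the path in which the bonds change. Regarding its position, the blind forecast that the transition state would be late does not hold: judged by how far the bond changes have come, the transition state is central.

For the height of the climb the path has a barrier of 60.4 kcal/mol in electronic energy above the minimum at the reactant end of the path at B3LYP-D3(BJ)/def2-SVP in the gas phase. A single-point energy on the same geometries yields a barrier of 62.0 kcal/mol in electronic energy above the minimum at the reactant end of the path at ωB97M-V/def2-TZVP//B3LYP-D3(BJ)/def2-SVP in the gas phase. The blind forecast of 42.0 kcal/mol for the barrier in electronic energy above the minimum at the reactant end of the path at B3LYP-D3(BJ)/def2-SVP in the gas phase came out 18.4 kcal/mol too low.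

On the shape of the profile: the blind forecast that the path would run in one stage holds: the path runs in one stage.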